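Take the ring of six reacting atoms at the saddle point of `N#C[c:5]1[cH:9][cH:1]o[cH:3]1.C[N:7]=[O:8]>>C[N:7]1[C@@H:1]2O[C@@H:3]([C:5](C#N)=[CH:9]2)[O:8]1`. As drawn, from left to right, this step is a hetero-Diels-Alder reaction of a diene with a heterodienophile. Which atoms make up that ring? Read round it and you meet C1, C9, C5, C3, O8 and N7. The diene is the furan `N#C[c:5]1[cH:9][cH:1]o[cH:3]1`: C1 and C3 are the two ring carbons beside the ring oxygen, and each bears one hydrogen. C9 also bears one hydrogen, and C5 carries the cyano group. The heterodienophile is nitrosomethane `C[N:7]=[O:8]`, with the methyl group on N7 and a double bond from N7 to O8. The transition state is exo, with methyl as the reference group. What must change? Two bonds form: C1-N7 closes at one end of the diene, and C3-O8 closes at the other. C9-C5 rises to a double bond. C1-C9 drops to a single bond, C5-C3 drops to a single bond, and N7-O8 drops to a single bond. What is new in the product `C[N:7]1[O:8][C@H:3]2O[C@@H:1]1[CH:9]=[C:5]2C#N`? A nitrogen-oxygen bridge now spans C1 and C3 across the former furan, and you find both of these carbons as stereocentres. The two barriers told here count from the separated molecules; in this class two molecules meet at the saddle point; all at B3LYP-D3(BJ)/def2-SVP, geometries and harmonic frequencies too, as ideal gases at 298.15 K and 1 atm each. A free energy of activation holds more than the electronic barrier: the changes in zero-point energy and thermal enthalpy, and the entropy change times minus the temperature. This step's barrier goes from 18.6 kcal/mol in electronic energy to 33.3 kcal/mol in free energy: by +14.7 kcal/mol. At the saddle point the two partners travel and tumble as one body; the free motion that is lost shows in the entropy term, +13.9 kcal/mol by itself. Four in five of 630 counted steps of the class show a correction from +14.2 kcal/mol to +15.9 kcal/mol, median +15.1 kcal/mol; this step's correction lies inside that range. With 15.1 kcal/mol added, the electronic barrier met the barrier in free energy within 0.9 kcal/mol in at least four of five counted steps; the same serves for a further step of the class. This step's own sum, 33.7 kcal/mol, misses the computed 33.3 kcal/mol by 0.4 kcal/mol: inside the margin.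

How often such an estimate holds was counted on some computed cases of the class; for further cases it may hold less often.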